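Which bonds does the step `N/[CH:7]=[CH:1]\C[CH:2]=[O:5]>>N[C@@H:7]1[O:5][C@@H:2]2C[C@@H:1]21` change, and what does its barrier in two kinds of calculation say about a next step of its class?

The bonds that change in this step: a carbon-carbon bond forms, a carbon-oxygen bond forms, a carbon-carbon double bond becomes a single bond and a carbon-oxygen double bond becomes a single bond; the members of its class, steps that start from one molecule, drawn from a public data set and recomputed here, share this pattern. Membership goes by the changing bonds and by which of them share an atom, not by what else the molecule bears; the largest member has 9 non-hydrogen atoms.

The bonds to make are C2-C1 and C7-O5; no bond breaks, while C7-C1 drops to a single bond and C2-O5 drops to a single bond. The reactant is an open chain: C7 carries the amino group and one hydrogen, C1 carries one hydrogen and a methylene carbon, and that methylene carbon links to C2, an aldehyde carbon double-bonded to O5. The amino group and the methylene carbon stand cis across C7-C1 as drawn. In the product, the new bond C2-C1 closes a three-membered ring with the methylene carbon, and the new bond C7-O5 closes a four-membered ring of C7, O5, C2 and C1; the two rings share C2-C1. C7 now bears the amino group, O5, C1 and one hydrogen, and O5 is an ether oxygen between C7 and C2, with C2 and C1 each bearing one hydrogen. At the saddle point the reacting atoms form a ring of four atoms.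

The geometries come from B3LYP-D3(BJ)/def2-SVP; the barriers, electronic energies in the gas phase, count from the minimum at the reactant end of the path. At M06-2X/def2-TZVP this step's barrier is 61.3 kcal/mol, at ωB97M-V/def2-TZVP 60.9 kcal/mol: a move by -0.4 kcal/mol. Its class, 118 steps computed alike, has a median of -1.8 kcal/mol for that change, with eight of ten from -2.7 kcal/mol to -0.7 kcal/mol: this step lies over the upper end of that span. With the median of the class added, the barrier at M06-2X/def2-TZVP met the one at ωB97M-V/def2-TZVP within 1.1 kcal/mol in eight of ten or more of the counted steps; the same sum and allowance serve for a next step computed alike. This step's own barriers, 61.3 kcal/mol at M06-2X/def2-TZVP and 60.9 kcal/mol at ωB97M-V/def2-TZVP, differ by 0.4 kcal/mol; the class's median added gives a sum of 59.5 kcal/mol, 1.4 kcal/mol away: outside the allowance; here the barrier at M06-2X/def2-TZVP taken as it is lies nearer than the sum. This step belongs to the 118 steps counted.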